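In `C[O:9][CH:8](C)/[N:6]=[CH:5]\C>>C[O:9][CH:5](C)/[N:6]=[CH:8]/C` the bond to be made is C5-O9 and the bond to be broken is C8-O9. The steps of its class are taken from two public data sets and computed anew: those in which the same pattern of bonds between the same elements forms, breaks and changes in order. The reactant is an open-chain imine whose double bond joins C5 to N6. C5 is the imine carbon and carries a methyl group and one hydrogen. N6 bears no hydrogen; its other neighbour is C8, joined to it by a single bond. C8 is a saturated carbon with four different neighbours: N6, O9, a methyl group and one hydrogen. O9 is the oxygen of a methoxy group, bonded to C8 and to the methyl carbon of that group. Along the chain, O9 stands three bonds from C5, through C8 and N6. As drawn, C8 and the methyl group on C5 stand on the same side of the C5-N6 double bond. Apart from the methoxy group, C5 and C8 carry the same substituents. No bond to a hydrogen or to a methyl group changes in this step. C5-O9 forms and C8-O9 breaks in the same step, C5-N6 drops to a single bond, and C8-N6 rises to a double bond. At the saddle point, C5, N6, C8 and O9 form a ring of four atoms. In the product the methoxy group stands on C5, now a saturated carbon, and C8 is the new imine carbon; as drawn, C5 and the methyl group on C8 stand on opposite sides of the C8-N6 double bond. Read without labels, the two molecules have the same connectivity and differ in the arrangement at the double bond.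

Both barriers are electronic energies in the gas phase, counted from the minimum at the reactant end of the path, on geometries from B3LYP-D3(BJ)/def2-SVP. Between B3LYP/def2-SVP and B3LYP-D3(BJ)/def2-SVP this step's barrier moves by -0.2 kcal/mol: from 58.4 kcal/mol to 58.2 kcal/mol. In its class, 72 steps computed alike, the same change comes to -0.7 kcal/mol in the median and to between -1.3 kcal/mol and -0.2 kcal/mol in eight of ten: this step lies at the upper edge of that span. What to allow for on a next step of this class computed alike: 0.6 kcal/mol around the barrier at B3LYP/def2-SVP with the class's median added, as in eight of ten or more of these steps. For this step the sum is 57.7 kcal/mol and the barrier at B3LYP-D3(BJ)/def2-SVP 58.2 kcal/mol: 0.5 kcal/mol apart, within the allowance; without the median added the miss is 0.2 kcal/mol; this step is one of the 72 steps counted.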